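Student: If I replace the acetyl group on the nitrogen of a vinyl amine by an amino group, what happens to the barrier for closing the three-membered ring?

Tutor: Begin with the drawings. The acetyl member starts from `CC(=O)[NH:9][CH:8]=[CH2:7]`, the amino member from `N[NH:9][CH:8]=[CH2:7]`. In both, N9 is bonded to C8, and C8 carries a double bond to the methylene end C7. The ring closes when the new bond N9-C7 forms, as in `CC(=O)[NH:9][CH:8]=[CH2:7]>>CC(=O)[N@@H+:9]1[CH2:7][CH-:8]1`. In the product as drawn, N9 bears a formal positive charge and C8 a formal negative one. The group that varies sits directly on N9, an atom that gains a bond. Nothing else in the two molecules differs.

A forecaster who saw only these structures reasoned from the lone pair on N9. The forecaster argued that the acetyl group would share that lone pair with its carbonyl and leave it less available for the attack on C7. It reasoned that an acetyl group on a nitrogen turning cationic should be badly placed. For the amino member, the forecaster thought that the lone pair on N9 would stay free, and that the neighbouring nitrogen could help to carry the developing positive charge. The forecaster assumed that C8 would see the same surroundings in both members. It therefore expected the amino member to have the lower barrier, and it expected a wide gap.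

Before any energy, the convention: energies are given in electronic energy at ωB97M-V/def2-TZVP//B3LYP-D3(BJ)/def2-SVP in the gas phase, unless something else is named, and a barrier is counted from the minimum at the reactant end of the path. On the ranking, the blind forecast that the amino member would have the lower barrier holds: the barrier in electronic energy above the minimum at the reactant end of the path at ωB97M-V/def2-TZVP//B3LYP-D3(BJ)/def2-SVP in the gas phase for the acetyl member, 85.1 kcal/mol, is higher than that for the amino member, 76.8 kcal/mol. In the calculation the barrier in electronic energy above the minimum at the reactant end of the path at ωB97M-V/def2-TZVP//B3LYP-D3(BJ)/def2-SVP in the gas phase of the acetyl member lies 8.3 kcal/mol above that of the amino member. As to the size of that difference, the blind forecast of 12.0 kcal/mol for the gap by which the amino member would lie below the other, both barriers taken in electronic energy above the minimum at the reactant end of the path at ωB97M-V/def2-TZVP//B3LYP-D3(BJ)/def2-SVP in the gas phase, came out 3.7 kcal/mol too large.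

Now look at each saddle point, where the reacting atoms form a ring of three atoms. The bond to ask about is N9-C7, the one that touches the substituted atom. The optimised structures tell us that N9-C7 at the transition state of the amino member, 1.78 Å, and that bond at the transition state of the acetyl member, 1.75 Å, are about the same. On the position along the path, the transition state is late in both members. The end of the step comes next: the reaction energy in electronic energy between the minima at the two ends of the path at ωB97M-V/def2-TZVP//B3LYP-D3(BJ)/def2-SVP in the gas phase for the amino member, 60.5 kcal/mol, is lower than that for the acetyl member, 73.7 kcal/mol.

That leaves the charges, and a word on their meaning: the bond orders are of Wiberg's kind, in the IAO basis and the charges are IAO charges, at B3LYP-D3(BJ)/def2-SVP. On the substituted atom itself, the charge on N9 at the transition state of the acetyl member, -0.19 e, is more negative than that at the transition state of the amino member, -0.10 e. At the methylene end, the charge on C7 at the transition state of the amino member, -0.13 e, is more negative than that at the transition state of the acetyl member, -0.08 e. Which charge on C7 goes with which barrier in this pair?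

In this pair the lower barrier in electronic energy above the minimum at the reactant end of the path at ωB97M-V/def2-TZVP//B3LYP-D3(BJ)/def2-SVP in the gas phase goes with the more negative charge on C7 at the transition state.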